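The sulfine `[CH2:9]=[S+:6][O-:3]` carries two hydrogens on C9, while the alkyne `CC(=O)c1ccc([C:2]#[CH:8])cc1` carries one hydrogen on C8 and an aryl ring on C2, with an acetyl group para to C2 on that ring; the product is `CC(=O)c1ccc([C:2]2=[CH:8][CH2:9][S:6][O:3]2)cc1`.

As drawn, from left to right, this step is a 1,3-dipolar cycloaddition of a sulfine (a thiocarbonyl oxide) to an alkyne.

The sulfine is a chain of three heavy atoms, with C9 double-bonded to S6, S6 bonded to O3, a formal positive charge on S6 and a formal negative charge on O3. In the alkyne, C2 and C8 share a triple bond, and C2 is attached directly to the aryl ring. Two bonds are new on the product side: C9-C8 forms between the methylene end of the sulfine and the hydrogen-bearing alkyne carbon, and O3-C2 forms between the sulfine oxygen and the aryl-bearing alkyne carbon. No bond is gone as drawn. C9-S6 drops to a single bond, and C8-C2, a triple bond in the alkyne, is a double bond in the product. The product carries no formal charges, and its new five-membered ring holds one sulfur and one oxygen. In that ring, C2 bears the aryl group and O3, and C9 is a methylene group between C8 and S6.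

Both levels are run on one set of geometries, from B3LYP-D3(BJ)/def2-SVP; the comparison is of electronic energies in the gas phase; by reaction energy is meant the difference between the separate, relaxed molecules of the two sides. The reaction energy of this step is -66.6 kcal/mol at B3LYP-D3(BJ)/def2-SVP, -47.5 kcal/mol at B3LYP-D3(BJ)/def2-TZVP: the reaction energy shifts by +19.1 kcal/mol. Among the 679 steps counted for this class, the shift has its median at +19.0 kcal/mol; +17.7 kcal/mol to +20.7 kcal/mol holds eight of ten; this step is among those counted and lies inside that span. As to a further step of the class, the reaction energy at B3LYP-D3(BJ)/def2-TZVP is estimated as the one at B3LYP-D3(BJ)/def2-SVP plus 19.0 kcal/mol, give or take 1.7 kcal/mol, as far as that span reaches from the median; the margin tells how well the one level can stand in for the other in this class, not how accurate either is. This step by the rule: -66.6 kcal/mol plus 19.0 kcal/mol comes to -47.6 kcal/mol, where B3LYP-D3(BJ)/def2-TZVP gives -47.5 kcal/mol; the difference, 0.1 kcal/mol, is inside the margin.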